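`FC(F)[C:8]1=[C:4](c2ccccc2)[C@@H:1]2CC[C@H:6]1[C:7]2=[O:2]`

Start with what sits where. The ketone carbon C7, which carries O2, is bonded to C1 and to C6, and it forms the one-atom bridge of a bicycle. C1 and C6 each carry one hydrogen, and they are linked in two further ways: through a chain of two methylene groups, and through the alkene carbons C4 and C8. C4 sits next to C1 and carries a phenyl group. C8 sits next to C6 and carries a difluoromethyl group. So the two ends of the ketone bridge have different neighbours, and that is the first thing a chemist notices on looking at the drawing.

The step as drawn is `FC(F)[C:8]1=[C:4](c2ccccc2)[C@@H:1]2CC[C@H:6]1[C:7]2=[O:2]>>[O+:2]#[C-:7].FC(F)[C:8]1=[CH:6]CC[CH:1]=[C:4]1c1ccccc1`.

As drawn, from left to right, this step is a cheletropic loss of carbon monoxide from a cyclic ketone to a diene.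

Reading across the arrow, C1-C7 and C6-C7 break, and C7 goes off with O2 as carbon monoxide, with C7-O2 drawn as a triple bond. C1-C4 rises to a double bond, C8-C6 rises to a double bond, and C4-C8 drops to a single bond. What remains is a six-membered ring with two double bonds in a row. The phenyl group stays on C4 and the difluoromethyl group stays on C8. The two methylene groups stand on neither list of changing bonds.

One can ask what the structures should lead to before any number comes in. The forecaster reasoned that the new carbon-oxygen triple bond and the conjugation reaching onto the phenyl ring would make the step strongly downhill. It concluded that the transition state should be early. It pictured the two breaking bonds as only moderately stretched at that point. The forecaster assumed that the path would have one transition state and no intermediate, and that it would run in a single stage. The forecaster thought that the bridge bonds to C7 would be weak and that the barrier would be easy to cross. It expected the phenyl group to ease the barrier further. The forecaster argued that the two breaking bonds would differ. It reasoned that pi density growing on C1 and C4 could spread into the phenyl ring. It thought that the difluoromethyl group on C8 would give the C6 side nothing comparable. It expected C1-C7 to run ahead of C6-C7.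

Now the path itself, starting from the bicycle. What follows is electronic energy at B3LYP-D3(BJ)/def2-SVP in the gas phase wherever nothing else is named, with each barrier counted from the minimum at the reactant end of the path. The bond orders are of Wiberg's kind, in the IAO basis and the charges are IAO charges.

On the climb the bonds to watch are the two that tie C7 into the ring. Each point on the path comes with the length and the bond order of both.

At 27% of the stretch of the path in which the bonds change the electronic energy at B3LYP-D3(BJ)/def2-SVP in the gas phase is 27.1 kcal/mol above the minimum at the reactant end of the path, with C1-C7 at 1.82 Å (bond order 0.70), C6-C7 at 1.91 Å (0.65).

Where does the transition state lie? The transition state lies at 49% of the stretch of the path in which the bonds change. What do the two bonds to C7 look like at that spot? At 49% of the stretch of the path in which the bonds change the electronic energy at B3LYP-D3(BJ)/def2-SVP in the gas phase is 35.8 kcal/mol above the minimum at the reactant end of the path, with C1-C7 at 2.08 Å (bond order 0.41), C6-C7 at 2.13 Å (0.37).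

The climb comes out as a barrier of 35.8 kcal/mol in electronic energy above the minimum at the reactant end of the path at B3LYP-D3(BJ)/def2-SVP in the gas phase. Beside it stands a barrier of 38.7 kcal/mol in electronic energy above the minimum at the reactant end of the path at ωB97M-V/def2-TZVP//B3LYP-D3(BJ)/def2-SVP in the gas phase.

Taking the height of the climb, the blind forecast of 16.0 kcal/mol for the barrier in electronic energy above the minimum at the reactant end of the path at B3LYP-D3(BJ)/def2-SVP in the gas phase lies 19.8 kcal/mol under the calculated value. As to the place of the saddle point on the path, the blind forecast that the transition state would be early does not hold: judged by how far the bond changes have come, the transition state is central. The forecast that the path would run in one stage holds: the path has a single stage.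

Do the two bonds to C7 give way one after the other, or in one movement? C1-C7 is half changed at 46% of the stretch of the path in which the bonds change, and C6-C7 is half changed at 43% of that stretch. C6-C7 and C1-C7 are about equally far along at the transition state. On the sequence of the two, the blind forecast that C1-C7 would change before C6-C7 along the path stays open: the calculation does not settle it.

Beyond the saddle point the two distances from C7 are still the thing to look at, now on the other side of the top.

At 98% of the stretch of the path in which the bonds change the electronic energy at B3LYP-D3(BJ)/def2-SVP in the gas phase is 21.1 kcal/mol above the minimum at the reactant end of the path, with C1-C7 at 2.62 Å (bond order 0.06), C6-C7 at 2.65 Å (0.05). At 98% of that stretch the path is not yet at its end: the energy there lies 11.0 kcal/mol above the minimum at the product end of the path. The calculation has a reaction energy in electronic energy between the minima at the two ends of the path at B3LYP-D3(BJ)/def2-SVP in the gas phase that comes to 10.1 kcal/mol. The blind forecast that the step would be strongly downhill does not hold at this level: in electronic energy the step is uphill.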